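Student: How high is the barrier of this step, and what happens to that number when the level of theory changes?

Tutor: Let us begin with the structures. The reactant is `[H]/N=C(/C/[N:9]=[N:7]/[H])[C:2](O)([OH:6])[NH2:8]`. C2 carries four substituents: a hydroxyl group that stays as it is, the hydroxyl group made of O6 and H6, the amino group N8, and the imine carbon of the chain. That imine carbon also holds a methylene group, and the methylene group is bonded to N9, which is drawn with a double bond to N7. N7 bears one hydrogen.

Now the product, `[H]/N=C(/C[N:9]([NH2:7])[NH2:8])[C:2](O)=[O:6]`. Here N8 sits on N9, the former H6 sits on N7, and C2 has become the carbon of a carboxylic acid group. Four bonds change as drawn. N7-H6 forms and N9-N8 forms. O6-H6 breaks and C2-N8 breaks. Along with that, C2-O6 rises to a double bond and N9-N7 drops to a single bond. At the saddle point the reacting atoms form a ring of six atoms: C2, O6, H6, N7, N9 and N8.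

The saddle point and the minima on both sides of it were optimised at B3LYP-D3(BJ)/def2-SVP; every other level is a single point on those geometries. What does each level give for the climb? How do the two ends of the path compare? By how much does the barrier move from one level to the next?

A convention comes before any energy: energies are given in electronic energy at B3LYP-D3(BJ)/def2-SVP in the gas phase, unless something else is named, and a barrier is counted from the minimum at the reactant end of the path.

For the barrier, on the geometries optimised at B3LYP-D3(BJ)/def2-SVP, the saddle point's and those of the minima on both sides, the barrier in electronic energy above the minimum at the reactant end of the path in the gas phase comes to 35.4 kcal/mol at B3LYP/def2-SVP, 39.4 kcal/mol at ωB97M-V/def2-TZVP and 34.3 kcal/mol at B3LYP-D3(BJ)/def2-SVP.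

Next, the two ends of the path. At the geometry's own level the calculation gives a reaction energy of 5.0 kcal/mol in electronic energy between the minima at the two ends of the path at B3LYP-D3(BJ)/def2-SVP in the gas phase. With the same functional stripped of its correction term it gives a reaction energy of 4.9 kcal/mol in electronic energy between the minima at the two ends of the path at B3LYP/def2-SVP//B3LYP-D3(BJ)/def2-SVP in the gas phase. With the other functional it gives a reaction energy of 7.0 kcal/mol in electronic energy between the minima at the two ends of the path at ωB97M-V/def2-TZVP//B3LYP-D3(BJ)/def2-SVP in the gas phase.

Now the shifts against the geometry's own level, in the same order. According to the calculation, going from B3LYP-D3(BJ)/def2-SVP to B3LYP/def2-SVP//B3LYP-D3(BJ)/def2-SVP, in electronic energy in the gas phase, raises the barrier, counted from the minimum at the reactant end of the path, by 1.1 kcal/mol. For the other functional, going from B3LYP-D3(BJ)/def2-SVP to ωB97M-V/def2-TZVP//B3LYP-D3(BJ)/def2-SVP, in electronic energy in the gas phase, raises the barrier, counted from the minimum at the reactant end of the path, by 5.1 kcal/mol.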